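Two bonds have to be made in `c1ccc([C:5]#[N+:2][CH2-:7])cc1.NC(=O)[CH:9]=[CH2:4]>>NC(=O)[C@@H:9]1[CH2:7][N:2]=[C:5](c2ccccc2)[CH2:4]1`: C5-C4 and C7-C9, and no pair of atoms comes apart. The step drawn here, read from left to right, is a 1,3-dipolar cycloaddition of a nitrile ylide to an alkene.

Take the two molecules in turn, looking at what each brings to the new bonds. The nitrile ylide `[CH2-:7][N+:2]#[C:5]c1ccccc1` offers a chain of three atoms. C5 carries a phenyl ring and is triple-bonded to N2, and N2 is singly bonded to C7, a methylene end with two hydrogens. As drawn, N2 bears a formal plus charge and C7 a formal minus charge, and the molecule as a whole is neutral. The alkene `[CH2:4]=[CH:9]C(N)=O` offers two atoms. C4 is its bare end, with two hydrogens and nothing else. C9 bears one hydrogen and the primary amide group, whose carbonyl carbon stands outside the reacting atoms and takes no part in the bond changes.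

The pairing is head to tail in a definite sense: the phenyl-bearing C5 joins the bare C4, and the methylene C7 joins the amide-bearing C9. C4-C9 drops to a single bond.

The product `NC(=O)[C@@H:9]1[CH2:7][N:2]=[C:5](c2ccccc2)[CH2:4]1` has a new five-membered ring made of C4, C5, N2, C7 and C9, with three atoms from the ylide and two from the alkene. The triple bond at C5 is now a carbon-nitrogen double bond, C5 still carries the phenyl ring, the formal charges are gone, and C9 is a stereocentre holding the amide group and one hydrogen.

Electronic energies in the gas phase, barriers from the complex of the two partners; both levels on geometries from B3LYP-D3(BJ)/def2-SVP. Counted from the separated molecules this step's barrier at M06-2X/def2-TZVP is negative, -0.8 kcal/mol: the two first bind to a complex 7.1 kcal/mol below them, and the saddle point still lies below where they started; so the barriers here count from that complex. 6.3 kcal/mol at M06-2X/def2-TZVP, 6.5 kcal/mol at ωB97M-V/def2-TZVP: this step's barrier moves by +0.2 kcal/mol between the two. Eight of ten of the 193 steps of its class computed alike show a move between -0.3 kcal/mol and +0.5 kcal/mol, with a median of 0.0 kcal/mol: this step lies inside that span. The class's median move, 0.0 kcal/mol, is small: what counts on a next step of this class computed alike is the allowance: the barrier at M06-2X/def2-TZVP with the median added came within 0.5 kcal/mol of the barrier at ωB97M-V/def2-TZVP in eight of ten or more of these steps. For this step the sum is 6.3 kcal/mol and the barrier at ωB97M-V/def2-TZVP 6.5 kcal/mol: 0.2 kcal/mol apart, within the allowance; taken as it is, the barrier at M06-2X/def2-TZVP misses that at ωB97M-V/def2-TZVP by 0.2 kcal/mol; this step is one of the 193 steps counted.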